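We write the reaction on the board, `C/[CH:4]=[CH:2]/[CH:7]=[CH2:5].c1cncc(C[CH:8]=[O:6])c1>>C[C@@H:4]1[CH:2]=[CH:7][CH2:5][O:6][C@@H:8]1Cc1cccnc1`, and take our time over what sits on the reacting atoms. C4 carries a methyl group, and C5 is a bare methylene end. C8 is the aldehyde carbon: it carries a methylene group linked to a pyridine ring, and O6 is its oxygen. We can see that C4-C8 and C5-O6 form, closing a ring of C4, C2, C7, C5, O6 and C8. C2-C7 rises to a double bond, while C4-C2, C7-C5 and C8-O6 each drop to a single bond.

As drawn, from left to right, this step is a hetero-Diels-Alder reaction of a diene with a heterodienophile.

From the structures one would expect a plain aldehyde to be a poor partner for a diene that carries only a methyl group. The forecaster reasoned that the carbon-oxygen pi bond is strong and that the orbital match with the diene should be weak. The forecaster judged that this uncatalysed thermal reaction should get no help from a Lewis acid or a withdrawing group on the carbonyl carbon. The barrier in electronic energy should follow from that poor match. For the reaction energy, the forecaster reasoned that pi bonds are traded for new single bonds and that the step should run downhill. A carbonyl partner should release less than an all-carbon one because its pi bond is strong. The forecaster expected some further cost from the adjacent methyl and pyridylmethyl groups on the new ring.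

Now we need a convention on the board. The setting, unless another is named: electronic energy, ωB97M-V/def2-TZVP//B3LYP-D3(BJ)/def2-SVP, the gas phase, with a barrier measured from the separated molecules. For this saddle point the calculation gives a 23.9 kcal/mol barrier at ωB97M-V/def2-TZVP//B3LYP-D3(BJ)/def2-SVP in the gas phase, in electronic energy, above the separated molecules. The blind forecast of 30.0 kcal/mol for the barrier in electronic energy above the separated molecules at ωB97M-V/def2-TZVP//B3LYP-D3(BJ)/def2-SVP in the gas phase came out 6.1 kcal/mol too high.

Let us walk along the kinds of energy. Our first stop is a 26.5 kcal/mol barrier at ωB97M-V/def2-TZVP//B3LYP-D3(BJ)/def2-SVP in the gas phase, in electronic energy with zero-point energy, above the separated molecules. Next comes a 25.2 kcal/mol barrier at ωB97M-V/def2-TZVP//B3LYP-D3(BJ)/def2-SVP in the gas phase, in enthalpy, above the separated molecules. We then write down a 41.2 kcal/mol barrier at ωB97M-V/def2-TZVP//B3LYP-D3(BJ)/def2-SVP in the gas phase, in free energy (harmonic, 1 atm), above the separated molecules. Beside it stands a 41.3 kcal/mol barrier at ωB97M-V/def2-TZVP//B3LYP-D3(BJ)/def2-SVP in the gas phase, in free energy (low modes after Grimme, 1 atm), above the separated molecules. The standard state is the reference to which a free energy is tied, and for a dissolved species that reference is a fixed molar concentration. On that footing we have a 39.3 kcal/mol barrier at ωB97M-V/def2-TZVP//B3LYP-D3(BJ)/def2-SVP in the gas phase, in free energy (harmonic, 1 M), above the separated molecules. Our last entry of this kind is a 39.4 kcal/mol barrier at ωB97M-V/def2-TZVP//B3LYP-D3(BJ)/def2-SVP in the gas phase, in free energy (low modes after Grimme, 1 M), above the separated molecules.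

Now we keep the geometries and change the level. With the saddle point and the minima on both sides kept as optimised at B3LYP-D3(BJ)/def2-SVP, the barrier in electronic energy above the separated molecules in the gas phase comes to 17.2 kcal/mol at B3LYP-D3(BJ)/def2-SVP, 16.8 kcal/mol at B3LYP-D3(BJ)/6-31G(d), 22.1 kcal/mol at M06-2X/6-311+G(d,p), 15.5 kcal/mol at PBE0-D3(BJ)/def2-SVP and 23.9 kcal/mol at ωB97M-V/def2-TZVP. Taking the shifts one at a time, in electronic energy in the gas phase, the change from B3LYP-D3(BJ)/def2-SVP to B3LYP-D3(BJ)/6-31G(d)//B3LYP-D3(BJ)/def2-SVP moves the barrier, counted from the separated molecules, by 0.4 kcal/mol: the two values count as about the same. Next, in electronic energy in the gas phase, the change from B3LYP-D3(BJ)/def2-SVP to M06-2X/6-311+G(d,p)//B3LYP-D3(BJ)/def2-SVP raises the barrier, counted from the separated molecules, by 4.9 kcal/mol. And in electronic energy in the gas phase, the change from B3LYP-D3(BJ)/def2-SVP to PBE0-D3(BJ)/def2-SVP//B3LYP-D3(BJ)/def2-SVP lowers the barrier, counted from the separated molecules, by 1.7 kcal/mol.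

Where does the step lead? The path has a -17.4 kcal/mol reaction energy at ωB97M-V/def2-TZVP//B3LYP-D3(BJ)/def2-SVP in the gas phase, in electronic energy, between the minima at the two ends of the path. The same path carries a -16.0 kcal/mol reaction energy at B3LYP-D3(BJ)/def2-SVP in the gas phase, in electronic energy, between the minima at the two ends of the path. The separate molecules give a -27.1 kcal/mol reaction energy at ωB97M-V/def2-TZVP//B3LYP-D3(BJ)/def2-SVP in the gas phase, in electronic energy, between the separate, relaxed molecules of the two sides. The blind forecast of -14.0 kcal/mol for the reaction energy in electronic energy between the separate, relaxed molecules of the two sides at ωB97M-V/def2-TZVP//B3LYP-D3(BJ)/def2-SVP in the gas phase came out 13.1 kcal/mol too high.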